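Start with the groups around the reacting atoms in `C1COC(/[CH:4]=[S+:9]/[O-:2])O1.FC(F)(F)[C:7]#[CH:6]>>FC(F)(F)[C:7]1=[CH:6][C@H:4](C2OCCO2)[S:9][O:2]1`. The reactant `[O-:2]/[S+:9]=[CH:4]/C1OCCO1` has a carbon, C4, doubly bonded to sulfur, S9, and S9 carries the oxygen O2, drawn with a plus charge on S9 and a minus charge on O2. C4 also carries one hydrogen and a five-membered ring with two oxygens, joined to C4 through the ring carbon that stands between those two oxygens. None of the atoms in that ring is labelled. The other reactant, `[CH:6]#[C:7]C(F)(F)F`, is a terminal alkyne: C6 carries a hydrogen, C7 carries the trifluoromethyl group, and C6-C7 is the triple bond.

So one reactant offers a chain of three atoms, C4, S9 and O2, with two open ends, and the other offers two carbons. Which end goes to which carbon? The product `FC(F)(F)[C:7]1=[CH:6][C@H:4](C2OCCO2)[S:9][O:2]1` settles that as drawn: C4 is bonded to C6, the carbon with the hydrogen, and O2 is bonded to C7, the carbon with the trifluoromethyl group. Two bonds form, C4-C6 and O2-C7. Walk round the new ring and you pass C7, C6, C4, S9 and O2 and arrive back at C7: five members, made up of three carbons, one sulfur and one oxygen. C4-S9 drops to a single bond. C6-C7 was a triple bond and is a double bond in the product. The plus and minus signs are gone from the drawing. C4 has four different neighbours in the product: its hydrogen, S9, C6 and the carbon of the ring with two oxygens. The trifluoromethyl group stays on C7 throughout. At the saddle point the reacting atoms form a ring of five atoms. How high is the pass?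

Energies are electronic, at B3LYP-D3(BJ)/def2-SVP; the barrier is counted from the complex of the two partners; each number in a solvent rests on single points at the gas-phase geometries and is set against the gas phase; 0.5 kcal/mol or less counts as about the same. The calculation gives this step a barrier of 13.8 kcal/mol in the gas phase. Acetonitrile raises the barrier by 1.0 kcal/mol in the conductor-like model and raises it by 0.2 kcal/mol in SMD: the second counts as about the same as in the gas phase. Toluene raises the barrier by 0.5 kcal/mol in the conductor-like model and leaves it unchanged to the tenth of a kcal/mol in SMD: both count as about the same as in the gas phase. In the conductor-like model the barrier comes out about the same in acetonitrile and in toluene: 0.5 kcal/mol apart. Charges are IAO charges. The labelled atoms are O2 and S9 of the sulfur-oxygen unit, C4 beside the ring with two oxygens, and C6 and C7 of the alkyne; at them C4-C6 and O2-C7 form, C4-S9 drops to a single bond, and C6-C7 goes from a triple to a double bond. At the transition state the labelled atoms bear 0.39 e less charge, signs aside, than at the reactant end of the path. In every 100 steps computed alike whose labelled atoms bear over 0.10 e less charge, signs aside, at the transition state, acetonitrile in the conductor-like model lowers the barrier in 31, raises it in 33 and leaves it about the same in 36: this step belongs to the 33 with the higher barrier; in SMD acetonitrile leaves this step's barrier about the same. The def2-SVP basis is too small for the bonds of oxidised sulfur. With the geometries unchanged, a better level, ωB97M-V/def2-TZVP, gives this step a gas-phase barrier of 21.2 kcal/mol.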